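`CCC[C@H:5]([CH3:4])[O:3][CH:8]=[O:7]>>CCC[CH:5]=[CH2:4].[O:3]=[CH:8][OH:7]`

`COC(=O)[C@@H:5]([CH3:4])[O:3][CH:8]=[O:7]>>COC(=O)[CH:5]=[CH2:4].[O:3]=[CH:8][OH:7]`

Each of the two reactions drawn here, read from left to right, is an ester pyrolysis (syn elimination of an acid from a carboxylic or carbonic ester).

One change separates the two structures: the group on C5 is a propyl chain in the 2-pentyl member and a methoxycarbonyl group in the 1-(methoxycarbonyl)ethyl member. Everything else in the reactants is shared. Each molecule is a formate ester: O3 ties the formyl carbon C8 to C5, which also carries one hydrogen and the methyl carbon C4. The changed group sits directly on a reacting atom, C5. The bond changes are the same for both members: H4-O7 forms, H4-C4 breaks and C5-O3 breaks. The reacting atoms form a ring of six atoms at the transition state. C4-C5 rises to a double bond, O3-C8 rises to a double bond, and C8-O7 drops to a single bond. Both members give formic acid. The second product is pentene with its double bond at the chain end for the 2-pentyl member, and methyl acrylate for the 1-(methoxycarbonyl)ethyl member.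

Two barriers that lie 1.0 kcal/mol or less apart count as too close to call; the energies in both media rest on the geometries optimised in the gas phase; the barriers are told in electronic energy, all of them at B3LYP-D3(BJ)/def2-SVP; the two barriers have one kind of zero: the reactant at its lowest located minimum.

In the gas phase one finds a barrier of 46.6 kcal/mol for the 2-pentyl member and of 48.3 kcal/mol for the 1-(methoxycarbonyl)ethyl member; between the two lies a gap of 1.7 kcal/mol, the 2-pentyl member being the lower.

The 2-pentyl member's barrier stands at 45.5 kcal/mol and the 1-(methoxycarbonyl)ethyl member's at 48.7 kcal/mol in a conductor-like polarizable continuum model of acetonitrile; the 2-pentyl member's is the lower by 3.2 kcal/mol.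

The 2-pentyl member's barrier moves by -1.1 kcal/mol from the gas phase to the conductor-like model of acetonitrile, the 1-(methoxycarbonyl)ethyl member's by +0.4 kcal/mol; the gap between the two, counted as the 1-(methoxycarbonyl)ethyl member's barrier less the 2-pentyl member's, changes from +1.7 kcal/mol to +3.2 kcal/mol, by 1.5 kcal/mol.

With 157 pairs of 169 reactions of this class counted, the median size of a barrier's move is 0.6 kcal/mol, that of a gap's move 0.6 kcal/mol; 1.4 kcal/mol or less holds for eight of ten gaps; 105 of the pairs have a gap that is called in the gas phase: in the conductor-like model of acetonitrile the order is kept in 99 of these, turned round in none and too close to call in 6; this pair is one of those counted.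

For a further pair of this class, the estimate of the gap in the conductor-like model of acetonitrile is the gap in the gas phase, to within 1.4 kcal/mol in eight cases of ten; a barrier by itself moves by 0.6 kcal/mol in the median, no further than a gap (0.6 kcal/mol); these numbers leave aside how near the continuum model comes to the truth.

For this pair the gap's move is 1.5 kcal/mol: beyond the 1.4 kcal/mol of eight in ten; the order of the two holds, with the 2-pentyl member the lower in the gas phase as in the conductor-like model of acetonitrile.

How often such an estimate holds was counted on some computed cases of the class; for further cases it may hold less often.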